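The ring of atoms in which the bonds change is built from the two molecules of this reaction: `C/[N:1]=[N+:9](\C)[N-:5]C.[CH:7]#[CH:8]>>C[N:1]1[N:9](C)[N:5](C)[CH:8]=[CH:7]1`. As drawn, from left to right, this step is a 1,3-dipolar cycloaddition of an azimine to an alkyne. Start with the azimine, `C/[N:1]=[N+:9](\C)[N-:5]C`. It is an open chain of three nitrogens, N1, N9 and N5. N1 is joined to N9 by a double bond, and N9 is joined to N5 by a single bond. N9 carries the formal positive charge, N5 carries the formal negative charge, and N1 carries none. Each of the three nitrogens bears one methyl group, so the chain has a methyl group on both of its ends and another on its middle atom.

The other partner is acetylene, `[CH:7]#[CH:8]`: two carbons, C7 and C8, joined by a triple bond, each with one hydrogen and no other group. The alkyne brings no substituent to the reaction, and its two ends are alike as drawn.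

Now line the two partners up. The ends of the nitrogen chain, N1 and N5, are the atoms that meet the alkyne: N1 meets C7 and N5 meets C8. N1-C7 forms and N5-C8 forms, so two new bonds appear, each between a nitrogen bearing a methyl group and a carbon bearing a hydrogen. N9, the middle nitrogen, gains no new partner. At the saddle point the reacting atoms N1, N9, N5, C8 and C7 form a ring of five atoms.

Within the old frameworks, N1-N9 drops to a single bond. C7-C8 goes from the triple bond of acetylene to a double bond. N9-N5 is drawn single on both sides of the arrow. No bond breaks as drawn.

The product is `C[N:1]1[N:9](C)[N:5](C)[CH:8]=[CH:7]1`. Read around its ring: N1, N9, N5, C8, C7 and back to N1. That ring holds five atoms, three nitrogens in a row and two carbons. Each nitrogen still bears its methyl group, has three single bonds and is drawn with no formal charge. C7 and C8 each keep their hydrogen and are joined by the only double bond of the ring.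

How far a bond has come means the share that it has made of its change in Wiberg bond order between the path's two ends; energies are electronic, at B3LYP-D3(BJ)/def2-SVP, in the gas phase, counted from the complex of the two partners. 19.3 kcal/mol up to the saddle point, -43.5 kcal/mol from end to end of the path. At the saddle point N1-C7 measures 2.10 Å (bond order 0.37) and N5-C8 measures 2.20 Å (bond order 0.33). The 158 steps of its class, computed alike, have a median of 30% for how far the two forming bonds have come at the saddle point, and eight of ten lie between 28% and 32%; here it is 33% on the mean: this step lies at the upper edge of that span. Cut in two at their median reaction energy, -51.5 kcal/mol, these steps part so: the more downhill half has its saddle points at a median of 29%, the other half at 30%: in this class the two halves do not part clearly; this step is of the less downhill half. Three classes computed alike, in the order of their median reaction energies, each with that median and with the median of how far the bonds have come at its saddle points: this step's class, 158 steps: -51.5 kcal/mol, 30%; a retro-Diels-Alder loss of an alkene from a bicyclooctadiene to an arene, 43 steps: -10.3 kcal/mol, 50%; a [2+2] cycloreversion of a beta-lactam to an alkene and an isocyanate, 34 steps: +13.8 kcal/mol, 66%.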